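I start with what is drawn: `C/[N+:2]([CH2-:9])=[CH:3]/C.C/[CH:1]=[CH:7]\OC(F)(F)F>>C[N:2]1[CH2:9][C@H:7](OC(F)(F)F)[C@H:1](C)[C@@H:3]1C`. N2 carries a methyl group. It sits between C9, a bare methylene end with the formal minus charge, and C3, which bears one methyl group. On the other partner, C1 bears a methyl group and C7 bears the trifluoromethoxy group. I commit to the bonds now. C3-C1 forms and C9-C7 forms. C1-C7 drops to a single bond. C3-N2 drops to a single bond. The new ring holds five atoms: N2, C9, C7, C1 and C3.

As drawn, from left to right, this step is a 1,3-dipolar cycloaddition of an azomethine ylide to an alkene.

What should I look for before any number? The blind forecaster reasoned that an ylide with no electron-withdrawing stabilizer would be high in energy and very nucleophilic. The forecaster judged the alkene to be roughly neutral electronically. With a dipole this reactive, the barrier should be low. The cis substitution and the methyl group on C3 should add a little to it. For the reaction energy the forecaster reasoned that two sigma bonds would replace one alkene pi bond and the delocalized pi system of the ylide. Consuming so high-energy a species should release a great deal of energy. The substituents on the new ring should pull some of that back. A strongly downhill step would be the result.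

Now I need a height. Here the level is ωB97M-V/def2-TZVP//B3LYP-D3(BJ)/def2-SVP in the gas phase, energies are told in electronic energy and a barrier is measured from the separated molecules, save where something else is named. The calculation gives a 2.6 kcal/mol barrier at ωB97M-V/def2-TZVP//B3LYP-D3(BJ)/def2-SVP in the gas phase, in electronic energy, above the separated molecules. The blind forecast of 12.0 kcal/mol for the barrier in electronic energy above the separated molecules at ωB97M-V/def2-TZVP//B3LYP-D3(BJ)/def2-SVP in the gas phase lies 9.4 kcal/mol over the calculated value.

That is the bare electronic number, so I go on from it, one kind of energy at a time. Zero-point energy is the energy that a molecule's vibrations keep at absolute zero. With that term included, I reach a 4.6 kcal/mol barrier at ωB97M-V/def2-TZVP//B3LYP-D3(BJ)/def2-SVP in the gas phase, in electronic energy with zero-point energy, above the separated molecules. Enthalpy is next, and I write down a 3.8 kcal/mol barrier at ωB97M-V/def2-TZVP//B3LYP-D3(BJ)/def2-SVP in the gas phase, in enthalpy, above the separated molecules. Free energy brings an 18.4 kcal/mol barrier at ωB97M-V/def2-TZVP//B3LYP-D3(BJ)/def2-SVP in the gas phase, in free energy (harmonic, 1 atm), above the separated molecules. The Grimme treatment of the low modes brings an 18.7 kcal/mol barrier at ωB97M-V/def2-TZVP//B3LYP-D3(BJ)/def2-SVP in the gas phase, in free energy (low modes after Grimme, 1 atm), above the separated molecules. One step remains, the standard state, and there I note a 16.8 kcal/mol barrier at ωB97M-V/def2-TZVP//B3LYP-D3(BJ)/def2-SVP in the gas phase, in free energy (low modes after Grimme, 1 M), above the separated molecules.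

From where do I count? Until now I have counted from the separated molecules. The two partners can also start from the complex they form. From that complex I get a 7.3 kcal/mol barrier at ωB97M-V/def2-TZVP//B3LYP-D3(BJ)/def2-SVP in the gas phase, in electronic energy, above the complex of the two partners. The same start in free energy gives a 10.6 kcal/mol barrier at ωB97M-V/def2-TZVP//B3LYP-D3(BJ)/def2-SVP in the gas phase, in free energy (low modes after Grimme, 1 atm), above the complex of the two partners.

Now I go to where the step leads. The path shows a reaction energy of -66.1 kcal/mol at ωB97M-V/def2-TZVP//B3LYP-D3(BJ)/def2-SVP in the gas phase, in electronic energy, between the minima at the two ends of the path. The two sides show a reaction energy of -70.8 kcal/mol at ωB97M-V/def2-TZVP//B3LYP-D3(BJ)/def2-SVP in the gas phase, in electronic energy, between the separate, relaxed molecules of the two sides. The blind forecast of -48.0 kcal/mol for the reaction energy in electronic energy between the separate, relaxed molecules of the two sides at ωB97M-V/def2-TZVP//B3LYP-D3(BJ)/def2-SVP in the gas phase lies 22.8 kcal/mol over the calculated value.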